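What can be read off the drawings alone? The first partner, `[OH:5][CH:7]1[CH2:9]O1`, is a three-membered ring of one oxygen and two carbons. C9 is its methylene carbon. C7 is the other ring carbon and bears the hydroxyl group made of O5 and H5. The second partner, `C[CH:1]=[O:3]`, is an aldehyde whose carbonyl carbon C1 carries a methyl group and the oxygen O3. In the product `CC(O)COC=O` the ring is gone. The whole change is `O1[CH2:9][CH:7]1[OH:5].C[CH:1]=[O:3]>>C[CH:1]([OH:3])[CH2:9]O[CH:7]=[O:5]`.

Which bonds have to move? C9-C1 forms and H5-O3 forms. C7-C9 breaks and O5-H5 breaks. C7-O5 rises to a double bond, and C1-O3 drops to a single bond. The ring oxygen stays on both C9 and C7 and becomes the link of the formate ester. The reacting atoms C7, C9, C1, O3, H5 and O5 make up a ring of six atoms in the transition state.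

What would somebody say who had only these drawings? The forecaster reasoned that C9 should be a poor nucleophile as long as C7-C9 is still there. It reasoned that O3 would have to take up the proton to make C1 electrophilic enough. The forecaster therefore expected H5-O3 to change before C9-C1. It expected a path in two stages, with the proton shift in one and the closing of the carbon-carbon bond in the next. The forecaster thought that cutting a ring carbon-carbon bond with no catalyst should be costly, and it guessed the barrier on that ground. In geometry it expected a transition state midway between the two ends.

Before any of this can be tested, the conventions must be known: charges are IAO charges and bond orders are Wiberg bond orders in the IAO basis. For the energies, the level is B3LYP-D3(BJ)/def2-SVP in the gas phase and the energies are given in electronic energy, unless something else is named; a barrier is counted from the complex of the two partners.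

Where do the four bonds stand on the reactant side of the stretch? The proton and the two carbon-carbon contacts are the things to look at: at 25% of the stretch of the path in which the bonds change the electronic energy at B3LYP-D3(BJ)/def2-SVP in the gas phase is 25.9 kcal/mol above the complex of the two partners, with C9-C1 at 2.28 Å (bond order 0.13), H5-O3 at 1.46 Å (0.19), C7-C9 at 1.60 Å (0.83), O5-H5 at 1.00 Å (0.67).

How high is the top? The calculation gives a barrier of 36.3 kcal/mol in electronic energy above the complex of the two partners at B3LYP-D3(BJ)/def2-SVP in the gas phase. A second functional on the same geometry gives a barrier of 39.4 kcal/mol in electronic energy above the complex of the two partners at ωB97M-V/def2-TZVP//B3LYP-D3(BJ)/def2-SVP in the gas phase. On the height, the blind forecast of 33.0 kcal/mol for the barrier in electronic energy above the complex of the two partners at B3LYP-D3(BJ)/def2-SVP in the gas phase came out 3.3 kcal/mol too low.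

Where on the stretch is that top? The calculation says that the transition state comes at 44% of the stretch of the path in which the bonds change. On its position, the blind forecast that the transition state would be central holds: judged by how far the bond changes have come, the transition state is central.

How do proton and carbon compare at that place? There H5-O3 is further along than C9-C1 at the transition state. Along the path, H5-O3 is half changed at 42% of the stretch of the path in which the bonds change, and C9-C1 is half changed at 52% of that stretch. On the sequence, the blind forecast that H5-O3 would change before C9-C1 along the path has the numbers leaning in its favour: they put H5-O3 ahead, though not by enough on every measure for a firm call.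

Does the path pause anywhere between its ends? On its shape, the forecast that the path would run in two stages does not hold: the path has a single stage.

What is left to look at on the product side? The new carbon-carbon contact and the remains of the old ring bond are the things to check: at 99% of the stretch of the path in which the bonds change the electronic energy at B3LYP-D3(BJ)/def2-SVP in the gas phase is 5.3 kcal/mol above the complex of the two partners, with C9-C1 at 1.77 Å (bond order 0.88), H5-O3 at 0.98 Å (0.79), C7-C9 at 2.09 Å (0.08), O5-H5 at 1.71 Å (0.08).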